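The bonds that have to be made and broken are named by the atom labels of the reaction `[H]/N=[CH:1]\[CH:9]=O.C[CH:3]=[CH2:6]>>[H]/N=[CH:1]\[C@H:3](C)[CH2:6][CH:9]=O`. In this step, as in every member of its class, two carbon-carbon bonds form, a carbon-carbon bond breaks and a carbon-carbon double bond becomes a single bond; the members are steps that start from two molecules, all from a public data set and recomputed here. The sorting looks at the changing bonds and at which of them share an atom, at nothing beyond in the molecules; the members hold up to 10 non-hydrogen atoms. One reactant is a two-carbon chain with an imine at one end and an aldehyde at the other: C1 bears one hydrogen and a double bond to a nitrogen that carries a hydrogen, C9 bears one hydrogen and a double bond to oxygen, and the single bond C9-C1 joins them. The other reactant is propene, whose double bond C3-C6 links C3, which bears one hydrogen and the methyl group, to the methylene end C6. C9-C1 breaks. C3-C1 forms, joining the imine carbon to the alkene carbon that bears the methyl group, and C6-C9 forms, joining the methylene end to the aldehyde carbon. C3-C6 drops to a single bond. At the saddle point the reacting atoms C1, C3, C6 and C9 form a ring of four atoms. The product is an open chain with the imine carbon C1 and the aldehyde carbon C9 at its ends; C3 is now a stereocentre, drawn in one configuration, and C6 is a methylene group bonded to C9. Measured from the separated molecules, the two barriers share one level, B3LYP-D3(BJ)/def2-SVP, which also gave geometries and harmonic frequencies; each gas counts as ideal, 1 atm, 298.15 K; in this class two molecules meet at the saddle point. To the electronic barrier are added the changes in zero-point energy and thermal enthalpy and the entropy term, which is minus the temperature times the change in entropy. In free energy the barrier of this step reads 61.8 kcal/mol, in electronic energy 48.6 kcal/mol: they differ by the correction, +13.2 kcal/mol. +13.4 kcal/mol is the entropy term by itself: where two molecules moved and turned freely, one unit does so at the saddle point, and the rest has become vibration. Among 186 steps of this class the correction runs from +12.2 kcal/mol to +15.2 kcal/mol in four cases of five, with +13.8 kcal/mol as its median; the step told here lies inside that range. On a further step of the class add 13.8 kcal/mol to the electronic barrier and keep a margin of 1.6 kcal/mol: that held in at least four of five counted steps. For this step the sum is 62.4 kcal/mol, the computed barrier 61.8 kcal/mol: a gap of 0.6 kcal/mol, inside the margin.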